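`c1cc([C:8](COC/[CH:3]=[CH:5]/[CH:7]=[CH2:4])=[CH2:9])ccn1`

Bonds to be made, C4-C9 and C3-C8, and bonds to be broken, the second bonds of C4-C7, C5-C3 and C9-C8, are read from `c1cc([C:8](COC/[CH:3]=[CH:5]/[CH:7]=[CH2:4])=[CH2:9])ccn1>>c1cc([C@@:8]23COC[C@@H:3]2[CH:5]=[CH:7][CH2:4][CH2:9]3)ccn1`. As drawn, from left to right, this step is an intramolecular Diels-Alder reaction. The reactant is one molecule that carries both reacting parts. Its diene runs through C3, C5, C7 and C4, with double bonds at C5-C3 and C4-C7 joined by the single bond C7-C5, and C4 is a terminal methylene end. The C5-C3 double bond is drawn with its two carbon substituents on opposite sides. C3 bears one hydrogen and a tether made of a methylene, an ether oxygen and a second methylene, and that tether ends at C8. C8 is the inner carbon of the other double bond, C9-C8. It bears the tether and a pyridine ring, attached through the ring carbon opposite the nitrogen, and it has no hydrogen. C9 is a terminal methylene end. The oxygen stands on neither reacting atom: one methylene separates it from C3, and one separates it from C8. C4-C7, C5-C3 and C9-C8 each drop to a single bond, and C7-C5 rises to a double bond. In the product, C4-C9 and C3-C8 close a new six-membered carbon ring, whose one double bond is C7-C5. The tether and C3-C8 close a five-membered ring holding the oxygen, and the two rings share C3-C8. C8 now bears four carbon substituents, among them the pyridine ring, and C3 keeps its hydrogen. Geometries from B3LYP-D3(BJ)/def2-SVP; on them electronic energies in the gas phase, barriers from the reactant at its lowest located minimum. From M06-2X/def2-TZVP to ωB97M-V/def2-TZVP this step's barrier goes from 24.9 kcal/mol to 25.5 kcal/mol: by +0.6 kcal/mol. Over 329 steps of the class, computed alike, that change has a median of +0.2 kcal/mol; its middle eight tenths run from -0.2 kcal/mol to +0.7 kcal/mol: this step lies inside that span. The class's median move, +0.2 kcal/mol, is small: what counts on a next step of this class computed alike is the allowance: the barrier at M06-2X/def2-TZVP with the median added came within 0.5 kcal/mol of the barrier at ωB97M-V/def2-TZVP in eight of ten or more of these steps. Held against this step: the sum, 25.1 kcal/mol, lies 0.4 kcal/mol from the barrier at ωB97M-V/def2-TZVP, 25.5 kcal/mol: inside the allowance.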